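In `COC[n:4]1[n:2][n:3][c:1](C(F)(F)F)[n:6]1>>COC[N-:4][N+:6]#[C:1]C(F)(F)F.[N:2]#[N:3]`, two bonds have to break, C1-N3 and N4-N2, and you will find no bond that forms between atoms unjoined in the reactant. As drawn, from left to right, this step is a loss of dinitrogen from a 2,5-disubstituted tetrazole to a nitrile imine. Start with the reactant, `COC[n:4]1[n:2][n:3][c:1](C(F)(F)F)[n:6]1`. What do you see? A five-membered ring of four nitrogens and one carbon, and you can walk it in the order N4, N2, N3, C1, N6 and back to N4. Which atoms carry something beyond the ring? Two of them. N4 bears the methoxymethyl group, attached through its methylene carbon, and C1 bears the trifluoromethyl group. N2, N3 and N6 carry no substituent at all. Now notice where the two breaking bonds sit: C1-N3 and N4-N2 stand on either side of the pair N2 and N3, and those two ring nitrogens are bonded to each other. Cut both and you take that pair out of the ring as one unit, while the other three ring atoms stay joined in an open chain. What leaves? N2 and N3 depart as dinitrogen, `N#N`, drawn with a triple bond between them. What remains? You now have `COC[N-:4][N+:6]#[C:1]C(F)(F)F`, with no ring left. New in it is the triple bond drawn between C1 and N6, where N6 bears a formal positive charge, while N4, still holding the methoxymethyl group, bears a formal negative charge. On geometries from B3LYP-D3(BJ)/def2-SVP throughout: electronic energies in the gas phase, with barriers from the minimum at the reactant end of the path. 43.3 kcal/mol at B3LYP-D3(BJ)/def2-SVP, 50.9 kcal/mol at ωB97M-V/def2-TZVP: this step's barrier moves by +7.6 kcal/mol between the two. The class's own record, 55 steps computed alike: a median move of +7.6 kcal/mol, eight of ten from +7.3 kcal/mol to +7.9 kcal/mol: this step lies inside that span. What to allow for on a next step of this class computed alike: 0.3 kcal/mol around the barrier at B3LYP-D3(BJ)/def2-SVP with the class's median added, as in eight of ten or more of these steps. For this step the sum is 50.9 kcal/mol and the barrier at ωB97M-V/def2-TZVP 50.9 kcal/mol: 0.0 kcal/mol apart, within the allowance; taken as it is, the barrier at B3LYP-D3(BJ)/def2-SVP misses that at ωB97M-V/def2-TZVP by 7.6 kcal/mol; this step is itself among the 55 steps counted.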